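The forecaster could see the two drawn structures, the list of bonds that change, and the method to be used. It saw no number from the calculation. The reactant is `[CH3:4][C@@H:3]1OCC[C@@H:1]1[CH3:9]`, a five-membered cyclic ether with two neighbouring ring carbons, C1 and C3, each carrying a methyl group. The product is `C=COCCCC`, an open chain with a vinyl ether at one side and a butyl group at the other. With labels the step is `C1C[C@H:1]([CH3:9])[C@H:3]([CH3:4])O1>>C(C[CH2:1][CH3:9])O[CH:3]=[CH2:4]`.

Reading the drawings is simple enough. The ring bond C1-C3 breaks. The methyl carbon C4 on C3 gives up a hydrogen, so C4-H4 breaks, and C3-C4 rises to a double bond. The other methyl carbon, C9, gives a hydrogen to its neighbour, so C9-H9 breaks and C1-H9 forms. The same carbon takes up the hydrogen from C4, so C9-H4 forms. The reacting atoms form a ring of six atoms at the transition state.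

The forecaster reasoned that a single transition state has to carry a carbon-carbon scission and two hydrogen migrations. It thought that the shift of a hydrogen between two adjacent carbons would be cramped and electronically poor. It expected the barrier to lie in the range of a carbon-carbon homolysis, and it thought that the opening of the ring and the oxygen lone pair would pay back only part of it. The forecaster judged the product to lie above the reactant, since a sigma bond would be traded for a pi bond. It argued that the hydrogens would have to be far along for the fragments to be stabilised at all, so it expected a late transition state. The forecaster pictured H9 bridging C9 and C1. It expected H4 to sit close to C9, with a bond stretched only somewhat beyond its final length.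

The energies at B97-D3/def2-mSVP are electronic energies with zero-point energy in the gas phase, each side as the set optimised it: the energies and the saddle point come from the data set of Grambow, Pattanaik and Green, which checked that the motion of the imaginary mode fits the bonds that change and reports no path followed down from the saddle point. Ours, at B3LYP-D3(BJ)/def2-SVP on the set's geometries, are the bond orders (Wiberg, IAO basis), the IAO charges and any energy named at that level.

Take the ring bond as the opening item in the picture at the saddle point. The calculation gives a C1-C3 distance of 1.55 Å in the reactant and a C1-C3 distance of 2.23 Å at the transition state. Expressed as bond order, C1-C3 has made 59% of its change in bond order.

Next comes the hydrogen between the two adjacent carbons. For H9 the calculation gives a C9-H9 distance of 1.41 Å and a C1-H9 distance of 1.28 Å. On the shares of these two bonds: C9-H9 has made 61% of its change in bond order, and C1-H9 has made 52% of its change in bond order.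

The second hydrogen, H4, sits between the two methyl carbons. Here the calculation gives a C4-H4 distance of 1.26 Å and a C9-H4 distance of 1.54 Å. On the shares: C4-H4 has made 36% of its change in bond order, and C9-H4 has made 33% of its change in bond order. Setting the two hydrogens side by side, C9-H9 is further along than C4-H4 at the transition state, and C1-H9 is further along than C9-H4 at the transition state. The growing double bond shows a C3-C4 bond order of 1.28 at the transition state.

The charges say something about the bridging hydrogen and its new partner. The calculation gives H9 with a charge of 0.13 e in the reactant and H9 with a charge of 0.22 e at the transition state. For the carbon that receives it, the calculation gives C1 with a charge of -0.10 e in the reactant and C1 with a charge of -0.24 e at the transition state.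

Over all the bonds, the several forming and breaking bonds have made 48% of their change in bond order on average. The calculation also gives a synchronicity of 0.86 at the transition state.

Now the energies. The calculation gives a barrier above the reactant that comes to 97.5 kcal/mol. The step as a whole has a reaction energy that comes to 15.0 kcal/mol. For the back reaction the calculation gives a reverse barrier above the product that comes to 82.5 kcal/mol.

That leaves the four items to be settled one by one. On the height: the blind forecast of 82.0 kcal/mol for the barrier came out 15.5 kcal/mol too low. On the look of the saddle point: the blind forecast that the transition state would be late does not hold: the saddle point is central. On the hydrogen arriving at C9: the blind forecast of 1.40 Å for C9-H4 at the transition state came out 0.14 Å too short, which counts as a hit. On the hydrogen leaving C9: the forecast of 1.35 Å for C9-H9 came out 0.06 Å too short, which counts as a hit.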